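`CC(C)[C:5]#[N+:1][O-:9].C/[CH:4]=[CH:8]/CO>>CC(C)[C:5]1=[N:1][O:9][C@H:4](C)[C@H:8]1CO`

`CC(C)[C:5]#[N+:1][O-:9].C/[CH:8]=[CH:4]/C>>CC(C)[C:5]1=[N:1][O:9][C@H:4](C)[C@H:8]1C`

The pair shown is made of two reactions of a single class: from left to right as drawn, a 1,3-dipolar cycloaddition of a nitrile oxide to an alkene each time.

The two reactions differ in one group on C8: the hydroxymethyl member carries a hydroxymethyl group there, the methyl member a methyl group. On the left-hand side of each reaction stand two molecules: the nitrile oxide, with an isopropyl group on C5, a positive formal charge on N1 and a negative one on O9, and an alkene whose double bond joins C4 and C8. On the right-hand side stands one molecule, with a five-membered ring of C5, N1, O9, C4 and C8. Two bonds are new there: C5-C8 forms, and O9-C4 forms and closes the ring. No link between labelled atoms is gone, but C8-C4 drops to a single bond, the triple bond C5-N1 is a double bond on the right-hand side, and the formal charges on N1 and O9 are gone. The changed group stands directly on C8, an atom whose bonds change: on the left on an alkene carbon, on the right on a ring carbon bonded to C4 and C5. The oxygen of the hydroxymethyl group stands one carbon away from C8.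

A reaction energy is, for both members, the difference between the separate, relaxed molecules of the two sides, left-hand side subtracted from right-hand side; which member has the lower, that is the more negative, reaction energy is said only for differences above 1.0 kcal/mol; only the kind of energy changes; level and medium stay B3LYP-D3(BJ)/def2-SVP and the gas phase; reactants and products keep the structures optimised at B3LYP-D3(BJ)/def2-SVP, where their harmonic frequencies are computed as well; in the free energies the temperature is 298.15 K and each molecule is an ideal gas at 1 atm; both reactions join two molecules into one; the entropy lost with the free motion of two molecules enters only the free energy, with a plus sign.

In electronic energy the hydroxymethyl member shows a reaction energy of -45.0 kcal/mol, the methyl member one of -43.2 kcal/mol; the difference comes to 1.8 kcal/mol, and the lower value belongs to the hydroxymethyl member.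

The hydroxymethyl member's reaction energy in free energy amounts to -27.4 kcal/mol, the methyl member's to -25.8 kcal/mol; the two differ by 1.6 kcal/mol, with the hydroxymethyl member the lower.

Run the methyl member's reaction forwards and the hydroxymethyl member's backwards, on paper: the energy of that exchange is the methyl member's reaction energy less the hydroxymethyl member's.

Between electronic energy and free energy the shifts in reaction energy are +17.6 kcal/mol for the hydroxymethyl member, +17.4 kcal/mol for the methyl member; with its sign, the difference is +1.8 kcal/mol before and +1.6 kcal/mol after the change, 0.2 kcal/mol apart.

Within the class (865 counted pairs from 961 reactions), signs aside, the median is 17.2 kcal/mol for a reaction energy's shift and 0.5 kcal/mol for a difference's change, and 1.0 kcal/mol bounds the change in eight pairs out of ten; 624 pairs can be ranked in electronic energy, and in free energy the ranking is unchanged in 553, reversed in none and lost, as too close, in 71; that count includes this pair.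

Looking ahead to the next pair of this class, no correction is applied: the difference in electronic energy is taken over in free energy, and eight times out of ten that misses by 1.0 kcal/mol or less; the lower member stays the lower in 553 of 624 pairs that can be ranked; for a single reaction energy the median shift is 17.2 kcal/mol, two times the difference's 0.5 kcal/mol or more; what is measured is the change of the kind of energy, not the error of the harmonic treatment.

For this pair the rule is off by 0.2 kcal/mol, a miss within the 1.0 kcal/mol that covers eight pairs in ten; the ranking is the same both times: the hydroxymethyl member lies lower in electronic energy and in free energy.

How often such an estimate holds was counted on some computed cases of the class; for further cases it may hold less often.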